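At the reactant end of the path no bond has started to change. The step as drawn is `Cl[C:3]1=[C:10](Oc2ccccc2)[O:7][C:1](=[O:4])[C:8]1=[O:2]>>[O+:4]#[C-:1].Cl[C:3]([C:10](Oc1ccccc1)=[O:7])=[C:8]=[O:2]`. As drawn, from left to right, this step is a loss of carbon monoxide from a furan-2,3-dione to an alpha-oxoketene.

What is the starting molecule? It is `[O:4]=[C:1]1[O:7][C:10](Oc2ccccc2)=[C:3](Cl)[C:8]1=[O:2]`, a single five-membered ring of four carbons and one oxygen. Going round the ring, the atoms are C3, C10, O7, C1 and C8, and C8 closes back onto C3. C3-C10 is drawn as the ring's carbon-carbon double bond. C1 carries O4 as a carbonyl oxygen, and C8 carries O2 in the same way. These two carbonyl carbons are direct neighbours, joined by C1-C8. O7 is the ring oxygen, bonded to C10 on one side and to C1 on the other.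

What sits on the reacting atoms? C3 bears a chlorine atom. C10 bears a phenoxy group, attached through its own oxygen, so this carbon holds two oxygens: O7 and the phenoxy oxygen. C1 and C8 bear no further group: each has its two ring neighbours and its carbonyl oxygen.

Which bonds break, and which form? Two bonds break, O7-C1 and C1-C8, and both of them end at C1. No new bond forms between atoms that were apart. C1 departs with O4 as `[C-:1]#[O+:4]`, and the ring opens. In that small molecule C1-O4 rises to a triple bond, drawn with a formal negative charge on C1 and a formal positive charge on O4.

What becomes of the other ring atoms? They make up the open-chain `[O:2]=[C:8]=[C:3](Cl)[C:10](=[O:7])Oc1ccccc1`. O7-C10 rises to a double bond, and O7 is now the carbonyl oxygen of a phenyl ester. C3-C10 drops to a single bond. C8-C3 rises to a double bond, which gives the ketene unit running from C3 through C8 to O2. C8-O2 is drawn as a double bond at both ends of the step. C3 still bears its chlorine atom and now stands between the ketene carbon C8 and the ester carbon C10. C10 still bears the phenoxy group.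

Energies are electronic, at B3LYP-D3(BJ)/def2-SVP in the gas phase, counted from the minimum at the reactant end of the path; how far a bond has come means the share made of its change in Wiberg bond order between the path's two ends. The barrier comes to 20.5 kcal/mol, the reaction energy to +10.6 kcal/mol. The saddle point has O7-C1 at 2.16 Å (bond order 0.19) and C1-C8 at 2.03 Å (bond order 0.39).

68%: so far, on the mean, the two breaking bonds have come at the saddle point; over 158 steps of the class, computed alike, the median is 69%, and the middle eight tenths run from 65% to 74%: this step lies inside that span. Halved at the median of their reaction energies, +18.8 kcal/mol, these steps show a median of 67% at the saddle points of the less uphill half and of 72% in the other half: in this class the bonds have come less far at the saddle points of the less uphill steps; this step is of the less uphill half. Three classes, computed alike and ordered by their median reaction energies, each with that median and, behind it, the median of how far the bonds have come at its saddle points: 67 steps of the kind a diimide reduction of an alkyne: -89.5 kcal/mol, 15%; 174 steps of the kind a 6 pi electrocyclic ring closure: -22.7 kcal/mol, 40%; this step's own class, 158 steps: +18.8 kcal/mol, 69%.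

Of every 100 steps of this step's class 78 have the bond in O7-C1's place further along at the saddle point, 0 the one in C1-C8's place, and in 22 the two are level or no call can be made; in this step O7-C1 is the further along. On a next step of this step's class allow for 5 points to either side of the class's median: eight of ten or more of its steps lie within that; less far the less uphill that next step is.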